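Question: what does "the barrier" of the endo addition of `C/C=C/C#N` to `Brc1ccoc1` mean, and which numbers can stand for it?

Start from the drawn structures. In `Br[c:8]1[cH:1][cH:2]o[cH:9]1` the ring oxygen is bonded to C2 and C9, and the bromine stands on C8, next to C9. In `C/[CH:3]=[CH:5]/C#N` the methyl group stands on C3 and the cyano group on C5. Two bonds form, C2-C3 and C9-C5, and the reacting atoms make a ring of six atoms at the endo transition state. In the product `C[C@@H:3]1[C@@H:5](C#N)[C@@H:9]2O[C@H:2]1[CH:1]=[C:8]2Br` C1-C8 rises to a double bond, while C3-C5 drops to a single bond.

The forecaster reasoned that the furan ring gives up a stabilisation of its own when it reacts, so that the addition should be slow and should release only a limited amount of energy. It thought that the bromine would dampen the diene a little. The cyano group was expected to help the alkene, while the methyl group on C3 was expected to add to the climb. The forecaster assumed that the bicyclic frame and the neighbouring substituents would take away some of the energy released.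

An energy is now needed, and with it a convention: unless something else is named, an energy here is an electronic energy at ωB97M-V/def2-TZVP on geometries from B3LYP-D3(BJ)/def2-SVP in the gas phase, and a barrier is counted from the separated molecules. For this saddle point the calculation finds a barrier of 21.9 kcal/mol in electronic energy above the separated molecules at ωB97M-V/def2-TZVP//B3LYP-D3(BJ)/def2-SVP in the gas phase. The blind forecast of 23.0 kcal/mol for the barrier in electronic energy above the separated molecules at ωB97M-V/def2-TZVP//B3LYP-D3(BJ)/def2-SVP in the gas phase was 1.1 kcal/mol too high, which counts as a hit. The product side comes with a reaction energy in electronic energy between the separate, relaxed molecules of the two sides at ωB97M-V/def2-TZVP//B3LYP-D3(BJ)/def2-SVP in the gas phase that comes to -14.2 kcal/mol. On that quantity, the blind forecast of -12.0 kcal/mol for the reaction energy in electronic energy between the separate, relaxed molecules of the two sides at ωB97M-V/def2-TZVP//B3LYP-D3(BJ)/def2-SVP in the gas phase was 2.2 kcal/mol too high.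

Next, the starting point of the count. The two partners can meet in a complex, and from there the same saddle point has a barrier of 26.7 kcal/mol in electronic energy above the complex of the two partners at ωB97M-V/def2-TZVP//B3LYP-D3(BJ)/def2-SVP in the gas phase. At the level of the geometries, counted from the complex of the two partners the barrier in electronic energy at B3LYP-D3(BJ)/def2-SVP in the gas phase is 6.3 kcal/mol higher than counted from the separated molecules. One caution: in a basis of this size each partner borrows the other's basis functions once the two are close, which lowers the complex and the transition state by a few kcal/mol against the separated molecules (basis-set superposition).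

Then the level of theory, with the geometries kept as they are: the barrier in electronic energy above the separated molecules in the gas phase, always with the saddle point and the minima on both sides as optimised at B3LYP-D3(BJ)/def2-SVP, comes to 18.3 kcal/mol at B3LYP-D3(BJ)/def2-SVP, 18.6 kcal/mol at M06-2X/6-31G(d), 14.9 kcal/mol at PBE0-D3(BJ)/def2-SVP, 20.7 kcal/mol at ωB97X-D/def2-SVP and 21.9 kcal/mol at ωB97M-V/def2-TZVP. Against the geometry's own level, in electronic energy in the gas phase, the change from B3LYP-D3(BJ)/def2-SVP to PBE0-D3(BJ)/def2-SVP//B3LYP-D3(BJ)/def2-SVP lowers the barrier, counted from the separated molecules, by 3.5 kcal/mol. In the other direction, in electronic energy in the gas phase, the change from B3LYP-D3(BJ)/def2-SVP to ωB97X-D/def2-SVP//B3LYP-D3(BJ)/def2-SVP raises the barrier, counted from the separated molecules, by 2.3 kcal/mol. For the remaining functional, in electronic energy in the gas phase, the change from B3LYP-D3(BJ)/def2-SVP to M06-2X/6-31G(d)//B3LYP-D3(BJ)/def2-SVP moves the barrier, counted from the separated molecules, by 0.3 kcal/mol, which counts as about the same.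

The medium comes at the end. For acetonitrile, going from the gas phase to the SMD (solvation model based on density) continuum model of acetonitrile at B3LYP-D3(BJ)/def2-SVP, in electronic energy, moves the barrier, counted from the separated molecules, by 0.6 kcal/mol, which counts as about the same. For toluene, going from the gas phase to the SMD (solvation model based on density) continuum model of toluene at B3LYP-D3(BJ)/def2-SVP, in electronic energy, moves the barrier, counted from the separated molecules, by 0.4 kcal/mol, which counts as about the same.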